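`N#Cc1cccc([N:3]2[CH2:1][C:8]2(C#N)C#N)c1>>N#Cc1cccc([N+:3](=[CH2:1])[C-:8](C#N)C#N)c1`

`N#C[C:8]1(C#N)[CH2:1][N:3]1c1ccco1>>N#C[C-:8](C#N)[N+:3](c1ccco1)=[CH2:1]`

As drawn, from left to right, either reaction is a ring opening of an aziridine to an azomethine ylide.

The 3-cyanophenyl member and the 2-furyl member share the same core. Each reactant holds a three-membered ring of one nitrogen and two carbons. In the labels, the ring nitrogen is N3, the ring methylene carbon is C1, and the ring carbon bearing two cyano groups is C8. One bond breaks in each reaction: C8-C1, the carbon-carbon bond of the ring. With that bond gone, the ring is open. N3 stays attached to both carbons, and N3-C1 rises to a double bond. Each product is an open chain running from the methylene end C1 through N3 to C8. As drawn, N3 carries a formal positive charge, and C8 carries a formal negative charge and keeps both of its cyano groups.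

The one group that differs sits directly on N3, an atom of the reacting unit, and it stays there in the product. In the 3-cyanophenyl member that group is a benzene ring with a cyano group meta to the link. In the 2-furyl member it is a furan ring, joined through the carbon next to the ring oxygen.

Each structure is optimised at B3LYP-D3(BJ)/def2-SVP, and the harmonic frequencies are computed on it at the same level; gaps of 1.0 kcal/mol or less are left uncalled; the level and the medium stay the same throughout: B3LYP-D3(BJ)/def2-SVP, in the gas phase; for either member a barrier is the height above the reactant at its lowest located minimum; for the free energies every molecule counts as an ideal gas at 1 atm and 298.15 K.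

In electronic energy, the 3-cyanophenyl member has a barrier of 25.2 kcal/mol and the 2-furyl member one of 26.7 kcal/mol; between the two lies a gap of 1.5 kcal/mol, the 3-cyanophenyl member being the lower.

In free energy one finds a barrier of 23.5 kcal/mol for the 3-cyanophenyl member and of 25.0 kcal/mol for the 2-furyl member, a gap of 1.5 kcal/mol with the 3-cyanophenyl member as the lower.

With the change of the kind of energy the 3-cyanophenyl member's barrier moves by -1.7 kcal/mol and the 2-furyl member's by -1.7 kcal/mol: taken as the 2-furyl member's barrier less the 3-cyanophenyl member's, the gap is +1.5 kcal/mol before the change and after, the same to the tenth.

For the 90 pairs counted in this class, which 50 reactions make up, the median size of a barrier's move is 1.6 kcal/mol, that of a gap's move 0.1 kcal/mol; 0.2 kcal/mol or less is the move of eight gaps in ten; where the gap is called in electronic energy, in 16 pairs, the order holds in free energy in 14, turns in none and is too close to call in 2; the count takes in this pair too.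

Should a further pair of this class come up, what the gap is in electronic energy serves as the estimate in free energy, and eight of ten stay within 0.2 kcal/mol of that; the barriers themselves move at least twice as far: 1.6 kcal/mol in the median against 0.1 kcal/mol; none of these numbers says how accurate the harmonic treatment is.

This pair's gap moves by 0.0 kcal/mol, within the allowance of 0.2 kcal/mol; and the order stands: the lower barrier is the 3-cyanophenyl member's in electronic energy and in free energy.

How often such an estimate holds was counted on some computed cases of the class; for further cases it may hold less often.

Outside that comparison, on the same geometries, the more reliable ωB97M-V/def2-TZVP gives electronic barriers of 33.4 kcal/mol for the 3-cyanophenyl member and 34.5 kcal/mol for the 2-furyl member.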